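In `[cH:9]1[cH:8][cH:4][n:10][n:1][cH:5]1.CO/[CH:6]=[CH:3]/[N+](=O)[O-]>>CO[C@H:6]1[C@@H:4]2[CH:8]=[CH:9][C@@H:5]([N:1]=[N:10]2)[C@@H:3]1[N+](=O)[O-]`, two bonds have to be made, C4-C6 and C5-C3, and no bond between two atoms is broken as drawn. C4 and C5 are the ring carbons of `[cH:9]1[cH:8][cH:4][n:10][n:1][cH:5]1` that stand next to the ring nitrogens, N10 on C4 and N1 on C5. In `CO/[CH:6]=[CH:3]/[N+](=O)[O-]`, C6 bears the methoxy group and C3 bears the nitro group. The bonds that stay in place change as well: C6-C3 drops to a single bond, C9-C8 rises to a double bond and N10-N1 rises to a double bond, while C4-N10 drops to a single bond and N1-C5 drops to a single bond, as do C4-C8 and C5-C9. Three bridges of two atoms each then link C4 and C5 in the product `CO[C@@H:6]1[C@@H:3]([N+](=O)[O-])[C@H:5]2[CH:9]=[CH:8][C@@H:4]1[N:10]=[N:1]2`: N10 and N1, C8 and C9, C6 and C3. As drawn, from left to right, this step is a Diels-Alder reaction of an azine with an alkene. How high is the saddle point between these two ends? And which number does its height take when the kind of energy or the starting point of the count is changed?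

Energies are given in electronic energy at ωB97M-V/def2-TZVP//B3LYP-D3(BJ)/def2-SVP in the gas phase, unless something else is named, and a barrier is counted from the separated molecules. On that footing the step carries a barrier in electronic energy above the separated molecules at ωB97M-V/def2-TZVP//B3LYP-D3(BJ)/def2-SVP in the gas phase that comes to 29.8 kcal/mol. Zero-point energy is the next term, and the step has a barrier in electronic energy with zero-point energy above the separated molecules at ωB97M-V/def2-TZVP//B3LYP-D3(BJ)/def2-SVP in the gas phase that comes to 30.9 kcal/mol. Enthalpy comes next, with a barrier in enthalpy above the separated molecules at ωB97M-V/def2-TZVP//B3LYP-D3(BJ)/def2-SVP in the gas phase that comes to 30.2 kcal/mol. Free energy is the next kind, and its harmonic form gives a barrier in free energy (harmonic, 1 atm) above the separated molecules at ωB97M-V/def2-TZVP//B3LYP-D3(BJ)/def2-SVP in the gas phase that comes to 44.1 kcal/mol. The treatment of low modes after Grimme places each vibration's entropy between that of a harmonic oscillator and that of a free rotor, closer to the rotor the softer the vibration, and leaves zero-point energy and enthalpy harmonic. With that treatment the calculation has a barrier in free energy (low modes after Grimme, 1 atm) above the separated molecules at ωB97M-V/def2-TZVP//B3LYP-D3(BJ)/def2-SVP in the gas phase that comes to 44.4 kcal/mol. The remaining choice among the kinds of energy is the standard state, moved from a pressure to a concentration. The harmonic treatment then leads to a barrier in free energy (harmonic, 1 M) above the separated molecules at ωB97M-V/def2-TZVP//B3LYP-D3(BJ)/def2-SVP in the gas phase that comes to 42.2 kcal/mol. The treatment after Grimme leads to a barrier in free energy (low modes after Grimme, 1 M) above the separated molecules at ωB97M-V/def2-TZVP//B3LYP-D3(BJ)/def2-SVP in the gas phase that comes to 42.5 kcal/mol.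

From where is all this counted? The count can start elsewhere, and the step then has a barrier in electronic energy above the complex of the two partners at ωB97M-V/def2-TZVP//B3LYP-D3(BJ)/def2-SVP in the gas phase that comes to 38.3 kcal/mol. The treatment after Grimme gives a barrier in free energy (low modes after Grimme, 1 atm) above the complex of the two partners at ωB97M-V/def2-TZVP//B3LYP-D3(BJ)/def2-SVP in the gas phase that comes to 40.3 kcal/mol. How far apart do the two zeros lie? Counted from the complex of the two partners the barrier in electronic energy at B3LYP-D3(BJ)/def2-SVP in the gas phase is 11.3 kcal/mol higher than counted from the separated molecules. Keep basis-set superposition in mind: with a double-zeta basis, partners that sit close use each other's basis functions, so the complex and the saddle point both come out a few kcal/mol too low relative to the separated molecules.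

Where does the step lead? The step has a reaction energy in electronic energy between the minima at the two ends of the path at ωB97M-V/def2-TZVP//B3LYP-D3(BJ)/def2-SVP in the gas phase that comes to 3.3 kcal/mol. The path shows a reaction energy in electronic energy between the minima at the two ends of the path at B3LYP-D3(BJ)/def2-SVP in the gas phase that comes to 11.1 kcal/mol.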